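`C[C:2](=O)[O:1]/[CH:5]=[CH:9]\[C:6](C1CC1)=[O:4]`

The bond to be made is O4-C2 and the bond to be broken is O1-C2, both in `C[C:2](=O)[O:1]/[CH:5]=[CH:9]\[C:6](C1CC1)=[O:4]>>C[C:2](=O)[O:4]/[C:6](C1CC1)=[CH:9]\[CH:5]=[O:1]`. As drawn, from left to right, this step is a 1,5-shift of an acyl group between the two oxygens of an enol ester of a 1,3-dicarbonyl compound.

The reactant `C[C:2](=O)[O:1]/[CH:5]=[CH:9]\[C:6](=[O:4])C1CC1` carries an acetyl group on O1. C2 is the carbonyl carbon of that group, with a methyl group and its own doubly bonded oxygen, and these two stay attached to C2 on both sides of the arrow. O1 joins C2 to C5, a vinylic carbon that bears one hydrogen. C5 is double-bonded to C9, which also bears one hydrogen, and as drawn O1 and C6 stand cis across that double bond. C6 is a ketone carbon: it holds O4 as its carbonyl oxygen and bears a cyclopropyl group, a three-membered ring that stays intact on both sides of the arrow. The chain between the two oxygens runs O1, C5, C9, C6, O4, with C2 attached at one end in the reactant and at the other end in the product.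

Along that chain, O4-C6 drops to a single bond and C5-O1 rises to a double bond, while C9-C5 drops to a single bond and C6-C9 rises to a double bond. The product `C[C:2](=O)[O:4]/[C:6](=[CH:9]\[CH:5]=[O:1])C1CC1` is new in these respects: O4 is now the ester oxygen, linking C2 to C6; C6 bears O4, the cyclopropyl group and the new double bond to C9; C5 is an aldehyde carbon, with O1 as its carbonyl oxygen beside its one hydrogen. As drawn, O4 and C5 stand cis across the C6-C9 double bond.

Counted from the reactant at its lowest located minimum; in this class one molecule passes through the saddle point; all at B3LYP-D3(BJ)/def2-SVP in the gas phase, the geometries and harmonic frequencies too. Vibrations keep half a quantum each even at absolute zero: the zero-point energy; its change on the way to the saddle point goes into the barrier. In electronic energy 13.2 kcal/mol, with zero-point energy 12.7 kcal/mol: this reaction's correction comes to -0.5 kcal/mol. 213 reactions of the class are counted: their median correction is -0.5 kcal/mol, and four of five run from -0.9 kcal/mol to -0.3 kcal/mol. Taking 0.5 kcal/mol off the electronic barrier of each of these reactions gave the one with zero-point energy to within 0.4 kcal/mol in at least four cases in five: the margin to keep. Here: 13.2 kcal/mol less 0.5 kcal/mol leaves 12.7 kcal/mol, against 12.7 kcal/mol computed: 0.0 kcal/mol apart, inside the margin.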